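I start at the reactant end of the path and write the step down: `CCC[c:9]1[cH:1]cc[c:3]([O:2][CH2:6][CH:11]=[CH2:7])[cH:10]1>>CCC[C:9]1=[CH:1]C=C[C:3](=[O:2])[C@H:10]1[CH2:7][CH:11]=[CH2:6]`. The step drawn here, read from left to right, is a Claisen-type [3,3]-sigmatropic rearrangement of an allyl vinyl or allyl aryl ether, sulfide or amine.

Now the reactant. I see a benzene ring with two substituents. C3 carries the ether oxygen O2, and C9 carries a propyl group. C10 is the ring carbon between them, and it bears one hydrogen. From O2 the allyl chain runs through C6 to C11, and C11-C7 is its double bond, with C7 as the methylene end.

Now the product. C10 has kept its hydrogen and now also bears the allyl chain, attached through C7. O2 is a carbonyl oxygen on C3. So the ring is a cyclohexadienone, and C10 is a saturated carbon in it.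

I list what must change. One bond forms, C10-C7. One bond breaks, O2-C6. C6-C11 rises to a double bond and C11-C7 drops to a single bond. C3-O2 rises to a double bond. C10-C3 and C9-C10 drop to single bonds, and C1-C9 rises to a double bond. The atoms C10, C3, O2, C6, C11 and C7 form a ring of six in the transition state, and C1-C9 lies outside it.

I have the bonds. Now I fix my terms. Energies are given in electronic energy at B3LYP-D3(BJ)/def2-SVP in the gas phase and a barrier is counted from the minimum at the reactant end of the path, unless something else is named. Charges are IAO charges and bond orders are Wiberg bond orders in the IAO basis.

I walk the path with two gauges. I look at C10-C7 and O2-C6: the point at 50% of the stretch of the path in which the bonds change has an electronic energy at B3LYP-D3(BJ)/def2-SVP in the gas phase of 36.7 kcal/mol above the minimum at the reactant end of the path, with 2.31 Å for C10-C7 (bond order 0.30), 2.13 Å for O2-C6 (0.31).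

Do C10-C7 and O2-C6 change together or one after the other? Along the path O2-C6 changes before C10-C7.

Where does O2-C6 pass the middle of its change, and where does C10-C7? O2-C6 has made half of its change by 37% of the stretch of the path in which the bonds change, and C10-C7 has made half of its change by 64% of that stretch.

Where does the transition state for C10-C7 and O2-C6 lie? The transition state lies at 54% of that stretch.

Which of O2-C6 and C10-C7 has come further there? O2-C6 is further along than C10-C7 at the transition state.

How do C10-C7 and O2-C6 average out there, early or late? Early or late is judged here by the bond orders: on average the two forming and breaking bonds have come 54% of their way at the transition state (early under 40%, late over 60%), which makes it central; the place on the way, in per cent of the stretch, is a second measure.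

The ring atoms C10, C3, O2, C6, C11 and C7 lie there roughly as in the boat form of cyclohexane.

How high is the transition state that carries C10-C7 and O2-C6? The calculation gives a barrier of 36.8 kcal/mol at B3LYP-D3(BJ)/def2-SVP in the gas phase, in electronic energy, above the minimum at the reactant end of the path. Beside it stands a barrier of 43.8 kcal/mol at ωB97M-V/def2-TZVP//B3LYP-D3(BJ)/def2-SVP in the gas phase, in electronic energy, above the minimum at the reactant end of the path. The path runs in one stage.

I take C10-C7 and O2-C6 once more: the point at 99% of the stretch of the path in which the bonds change has an electronic energy at B3LYP-D3(BJ)/def2-SVP in the gas phase of 22.4 kcal/mol above the minimum at the reactant end of the path, with 1.69 Å for C10-C7 (bond order 0.86), 2.53 Å for O2-C6 (0.03).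

At 99% of that stretch the path is not yet at its end: the energy there lies 11.9 kcal/mol above the minimum at the product end of the path. The step carries a 10.5 kcal/mol reaction energy at B3LYP-D3(BJ)/def2-SVP in the gas phase, in electronic energy, between the minima at the two ends of the path.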